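`C/[CH:4]=[CH:6]\N.[H]/N=[C:3](\N)[N:9](C)C`

Study notes on a four-centre step between an enamine and a guanidine.

Start with what sits where. On the alkene, C4 carries a methyl group and C6 carries an amino group, with the double bond C6-C4 between them. On the other partner, C3 is the central guanidine carbon. It has a double bond to an imine nitrogen, a single bond to an amino nitrogen and a single bond to N9, and N9 carries two methyl groups. Neither partner has a ring or a formal charge as drawn. The step, with labels on the reacting atoms, is `C/[CH:4]=[CH:6]\N.[H]/N=[C:3](\N)[N:9](C)C>>[H]/N=[C:3](\N)[CH:6](N)[CH:4](C)[N:9](C)C`.

Compare the two sides. C3-C6 forms. N9-C4 forms. N9-C3 breaks. C6-C4 drops to a single bond. That makes two bonds that form and one that breaks. The dimethylamino group has gone from C3 to C4, and C3 now sits on C6 with its two other nitrogens still attached. C6 keeps its amino group and C4 keeps its methyl group. At the transition state the reacting atoms form a ring of four atoms.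

What would one expect from the structures alone? The forecaster reasoned that adding a single bond across a double bond through four centres should be costly. It argued that the polarities would be mismatched. To the forecaster, the enamine would be nucleophilic at C4 and C3 would be the electrophilic site. The forecaster judged that neither partner could use its preferred pairing, since the step would join C6 to C3 and C4 to N9. The forecaster thought the cost would be softened by the two nitrogens left on C3, which could share a positive charge. It also expected N9 to be a good donor toward C4. The breaking of N9-C3 was expected to run ahead of the formation of N9-C4. The forecaster pictured a single passage with no intermediate. The transition state should lie roughly midway between the two ends.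

Now the calculation. The level is B3LYP-D3(BJ)/def2-SVP in the gas phase and the energies are given in electronic energy, unless something else is named; a barrier is counted from the complex of the two partners. By bond order is meant the Wiberg bond order in the IAO basis, by charge the IAO charge.

How many stages does the path have? The blind forecast that the path would run in one stage holds: the path has a single stage.

Where does the transition state lie? The transition state comes at 35% of the stretch of the path in which the bonds change. The blind forecast that the transition state would be central holds: judged by how far the bond changes have come, the transition state is central.

How high is it? The calculation arrives at a barrier in electronic energy above the complex of the two partners at B3LYP-D3(BJ)/def2-SVP in the gas phase that comes to 68.9 kcal/mol. Beside it stands a barrier in electronic energy above the complex of the two partners at ωB97M-V/def2-TZVP//B3LYP-D3(BJ)/def2-SVP in the gas phase that comes to 67.9 kcal/mol. The blind forecast of 45.0 kcal/mol for the barrier in electronic energy above the complex of the two partners at B3LYP-D3(BJ)/def2-SVP in the gas phase came out 23.9 kcal/mol too low.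

Next, the two bonds at N9, looked at in the transition state itself. At the transition state, N9-C3 is less advanced than N9-C4.

Now the sequence. The blind forecast that N9-C3 would change before N9-C4 along the path does not hold: along the path N9-C4 changes before N9-C3. The midpoints of the individual bond changes put figures on this. N9-C4 is half changed at 33% of the stretch of the path in which the bonds change; C3-C6 is half changed at 40% of that stretch; N9-C3 is half changed at 67% of that stretch. For the carbon-carbon bond and the breaking bond, there is one more statement to note. Along the path N9-C3 lags behind C3-C6.

Beyond the transition state, the things to look at are the two bonds at N9 and the bond between C3 and C6, each with its length and its bond order. At 49% of the stretch of the path in which the bonds change the electronic energy at B3LYP-D3(BJ)/def2-SVP in the gas phase is 61.3 kcal/mol above the complex of the two partners, with C3-C6 at 1.91 Å (bond order 0.62), N9-C4 at 1.69 Å (0.79), N9-C3 at 1.61 Å (0.74).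

Now the same three bonds again, close to where the stretch closes. At 99% of that stretch the energy is 19.7 kcal/mol, with C3-C6 at 1.55 Å (bond order 0.93), N9-C4 at 1.48 Å (0.96), N9-C3 at 2.14 Å (0.14).

The point at 99% of that stretch is not the path's end: its energy stands 21.5 kcal/mol above the minimum at the product end of the path. The calculation gives a reaction energy of -1.8 kcal/mol in electronic energy between the minima at the two ends of the path at B3LYP-D3(BJ)/def2-SVP in the gas phase.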